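Reading `C[C:4]1(C)[CH:2]=[CH:7][C:3](c2ccco2)=[CH:5][S:8]1>>C[C:4](C)=[CH:2]/[CH:7]=[C:3](/c1ccco1)[CH:5]=[S:8]`: two methyl groups sit on C4, the furan ring sits on C3 through the carbon beside its oxygen, and C2, C7 and C5 carry one hydrogen each. As drawn, from left to right, this step is a six-electron ring opening of a 2H-thiopyran, in which the bond from sulfur to the saturated ring carbon breaks, to an open-chain thiocarbonyl compound with a cis middle double bond. Note to self on the left side: the reactant is a six-membered ring holding one sulfur atom and five carbons. The ring atoms in order are S8, C4, C2, C7, C3, C5. Its two drawn double bonds are C2-C7 and C3-C5, and S8 has single bonds to C4 and C5. Right side: an open chain, with C4 and its two methyl groups at one end and S8 at the other. S8-C4 breaks, and that is the one bond gone outright; no new pair of atoms gets joined. S8-C5 rises to a double bond, which gives the thiocarbonyl end, where C5 keeps its hydrogen. C4-C2 rises to a double bond, which gives the alkene end. C7-C3 rises to a double bond, the cis one in the middle, with the furan ring on C3. C2-C7 drops to a single bond, and C3-C5 drops to a single bond. The two levels differ in how the energy is computed, not in the structures: the geometries are those of B3LYP-D3(BJ)/def2-SVP; a reaction energy is the difference between the reactant and the product, each at its lowest located minimum; the comparison is of electronic energies in the gas phase. This step's reaction energy is 12.6 kcal/mol at B3LYP-D3(BJ)/def2-SVP and 20.2 kcal/mol at ωB97M-V/def2-TZVP: the reaction energy shifts by +7.6 kcal/mol. Within the class, over 290 counted steps, the shift has a median of +5.6 kcal/mol, eight of ten from +3.8 kcal/mol to +7.0 kcal/mol; this step, one of those counted, lies over that span. On a further step of the class, the estimate of the reaction energy at ωB97M-V/def2-TZVP is the value at B3LYP-D3(BJ)/def2-SVP plus 5.6 kcal/mol, allowing 1.8 kcal/mol, as far as that span reaches from the median; it is the shift's spread that the margin measures: how near either level comes to the true value is another matter. For this step the rule yields 12.6 kcal/mol plus 5.6 kcal/mol, that is 18.2 kcal/mol; the value computed at ωB97M-V/def2-TZVP is 20.2 kcal/mol, a gap of 2.0 kcal/mol, outside the margin.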